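Which bonds have to be made and broken to carry `[CH:4]1=[N:6][CH2:1][CH2:3]1>>[CH:4]([N:6]=[CH2:1])=[CH2:3]` from left to right, and what sits at each reacting atom? As drawn, from left to right, this step is a four-electron ring opening of a 1-azetine. C3-C1 breaks. C3-C4 rises to a double bond, N6-C1 rises to a double bond, and C4-N6 drops to a single bond. As drawn, no link appears between two atoms that were unlinked: one bond breaks, none forms, and three bonds change their order.

The reactant is a four-membered ring of C4, N6, C1 and C3, joined in that order. Its one double bond is C4-N6; the other three ring bonds, N6-C1, C3-C1 and C3-C4, are single. C4 is a ring carbon with one hydrogen, bonded to N6 and C3. N6 is the ring nitrogen and carries no hydrogen; its neighbours are C4 and C1. C1 and C3 are the two methylene carbons, each with two hydrogens, and they are bonded to each other. C1 is the neighbour of the nitrogen, and C3 the neighbour of C4. No substituent other than hydrogen stands on any atom of the ring, and the ring holds every heavy atom of the molecule. The bond that breaks, C3-C1, shares no atom with the C4-N6 double bond.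

The product is an open chain whose new features are the two double bonds C3-C4 and N6-C1, linked through the single bond C4-N6. C3 and C1 are now methylene ends, C4 is the carbon with one hydrogen between C3 and N6, and N6 stands between two carbons with no hydrogen on it; every atom keeps the hydrogens it had in the ring.

In this class one molecule passes through the saddle point; level, geometries and harmonic frequencies: B3LYP-D3(BJ)/def2-SVP, gas phase; both barriers count from the reactant at its lowest located minimum. The energy that vibrations keep at absolute zero, the zero-point energy, differs between starting point and saddle point: that difference is added. The barrier goes from 34.0 kcal/mol in electronic energy to 32.3 kcal/mol with zero-point energy: by -1.7 kcal/mol. 329 reactions of the class are counted: their median correction is -1.8 kcal/mol, and four of five run from -2.1 kcal/mol to -1.5 kcal/mol. Taking 1.8 kcal/mol off the electronic barrier of each of these reactions gave the one with zero-point energy to within 0.3 kcal/mol in at least four cases in five: the margin to keep. Here: 34.0 kcal/mol less 1.8 kcal/mol leaves 32.2 kcal/mol, against 32.3 kcal/mol computed: 0.1 kcal/mol apart, inside the margin.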